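A: The forecaster saw the structures, the bonds that change, the level and the medium, and not one number of the calculation. The drawing it had is this: `COC(=O)[C@:4]12[C@@](C)(C(F)(F)F)C[C@H:2]([CH:3]=[CH:9]1)[O:8][C:5]2=O>>COC(=O)[C:4]1=[CH:9][CH:3]=[CH:2]C[C@]1(C)C(F)(F)F.O=[C:5]=[O:8]`.

B: What kind of step is that?

A: As drawn, from left to right, this step is a retro-Diels-Alder loss of carbon dioxide from the bicyclic adduct of a 2-pyrone and an alkene.

B: Walk me through the atoms.

A: C4 is a bridgehead. It carries the ester group and is bonded to C5, to C9 and to the quaternary carbon that bears the methyl and trifluoromethyl groups. C2 is the other bridgehead, bonded to O8 and C3. The lactone bridge runs from C4 through C5 and O8 to C2. C4-C5 breaks and C2-O8 breaks, and the bridge leaves as carbon dioxide, with O8-C5 rising to a double bond. In the ring, C4-C9 rises to a double bond, C3-C2 rises to a double bond, and C9-C3 drops to a single bond.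

B: What did the forecaster make of the two breaking bonds?

A: The forecaster reasoned that C4-C5 should be the longer one at the transition state. It argued that breaking this bond would build a conjugated ester at C4. The forecaster expected C2-O8 to stay shorter but still stretched.

B: And the height of the barrier?

A: The forecaster reasoned that the ester and the trifluoromethyl group would give no help, and that the product would be a plain diene with no arene to gain. It judged the barrier from that.

B: Where on the path did it put the transition state?

A: The forecaster pictured both bonds as stretched but short of severed, so the transition state should be central.

B: What does the calculation give for the climb?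

A: What follows is electronic energy at ωB97M-V/def2-TZVP on geometries from B3LYP-D3(BJ)/def2-SVP in the gas phase wherever nothing else is named, with each barrier counted from the minimum at the reactant end of the path. The climb comes out as a 37.3 kcal/mol barrier in electronic energy above the minimum at the reactant end of the path at ωB97M-V/def2-TZVP//B3LYP-D3(BJ)/def2-SVP in the gas phase. The blind forecast of 31.0 kcal/mol for the barrier in electronic energy above the minimum at the reactant end of the path at ωB97M-V/def2-TZVP//B3LYP-D3(BJ)/def2-SVP in the gas phase was 6.3 kcal/mol too low.

B: Where does the path end?

A: The step closes with a reaction energy in electronic energy between the minima at the two ends of the path at ωB97M-V/def2-TZVP//B3LYP-D3(BJ)/def2-SVP in the gas phase that comes to -11.2 kcal/mol.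

B: Now C4-C5.

A: The optimised structures have C4-C5 measuring 1.55 Å at the reactant end of the path and C4-C5 measuring 1.88 Å at the transition state. The forecast of 2.25 Å for C4-C5 was 0.37 Å too long.

B: And the carbon-oxygen bond?

A: Here the two structures carry C2-O8 measuring 1.45 Å at the reactant end of the path and C2-O8 measuring 2.09 Å at the transition state. The forecast of 2.05 Å for C2-O8 was 0.04 Å too short, which counts as a hit.

B: What does the bonding look like at the saddle point?

A: The bond orders are of Wiberg's kind, in the IAO basis and the charges are IAO charges, at B3LYP-D3(BJ)/def2-SVP. Around the ring stand a C4-C9 bond order of 1.23 at the transition state, a C3-C2 bond order of 1.38 and a C9-C3 bond order of 1.50. The departing carbon dioxide has an O8-C5 bond order of 1.51.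

B: What of the charge on its ring oxygen?

A: That atom appears as O8 with a charge of -0.34 e at the reactant end of the path and O8 with a charge of -0.42 e at the transition state.

B: And the two breaking bonds?

A: The saddle point has a C4-C5 bond order of 0.52 and a C2-O8 bond order of 0.31. C4-C5 stands at 42% of its change in bond order, and C2-O8 stands at 66% of its change in bond order. The two breaking bonds have made 54% of their change in bond order on average. The blind forecast that the transition state would be central holds: the transition state is central.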